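Bonds to make and break in `CC(C)C[C:2](=O)[O:4]/[C:5](C)=[CH:1]\[C:9](C(F)(F)F)=[O:7]>>CC(C)C[C:2](=O)[O:7]/[C:9](C(F)(F)F)=[CH:1]\[C:5](C)=[O:4]`: O7-C2 forms and O4-C2 breaks. As drawn, from left to right, this step is a 1,5-shift of an acyl group between the two oxygens of an enol ester of a 1,3-dicarbonyl compound.

The reactant `C/[C:5](=[CH:1]/[C:9](=[O:7])C(F)(F)F)[O:4][C:2](=O)CC(C)C` is an open chain with no ring anywhere. C2 is the ester carbon: it carries its own carbonyl oxygen, an isobutyl group and O4. O4 is the bridging oxygen, bonded to C2 and to C5. C5 is an alkene carbon with a methyl group on it, joined by a double bond to C1, and C1 bears a hydrogen. On its other side C1 is singly bonded to C9, which carries a trifluoromethyl group and the carbonyl oxygen O7. Along the backbone O4, C5, C1, C9, O7 there is an oxygen at each end: O4 is bonded to the acyl carbon C2, and O7 is bonded to C9 alone.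

C2 changes partner, from O4 to O7, and keeps its carbonyl oxygen and its isobutyl group. The backbone changes as well: C1-C5 drops to a single bond, C9-C1 rises to a double bond, C5-O4 rises to a double bond, and O7-C9 drops to a single bond. The hydrogen on C1, the methyl group and the trifluoromethyl group keep their places on their carbons.

The product `C[C:5](=[O:4])/[CH:1]=[C:9](\[O:7][C:2](=O)CC(C)C)C(F)(F)F` has its ester link new at O7. C9 now bears the trifluoromethyl group, O7 and the double bond to C1, while C5 now bears the methyl group and O4 as a ketone carbonyl oxygen.

On geometries from B3LYP-D3(BJ)/def2-SVP throughout: electronic energies in the gas phase, with barriers from the reactant at its lowest located minimum. This step's barrier is 13.2 kcal/mol at B3LYP-D3(BJ)/def2-SVP and 13.5 kcal/mol at B3LYP-D3(BJ)/def2-TZVP: it moves by +0.3 kcal/mol. The 160 steps of its class computed alike show -0.1 kcal/mol in the median for that change, eight of ten between -0.5 kcal/mol and +0.7 kcal/mol: this step lies inside that span. Between B3LYP-D3(BJ)/def2-SVP and B3LYP-D3(BJ)/def2-TZVP the class's median move is small, -0.1 kcal/mol: on a next step of this class computed alike it is the allowance that counts: 0.8 kcal/mol around the barrier at B3LYP-D3(BJ)/def2-SVP with the median added, as in eight of ten or more of these steps. This step's own sum, 13.1 kcal/mol, misses its barrier at B3LYP-D3(BJ)/def2-TZVP by 0.4 kcal/mol: within the allowance.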